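`C1C(CCNC1)n1nc([O-:8])c(Cc2ccc3ccccc3c2)n1.C[CH2:1][Br:4]`

The labels O8, C1 and Br4 mark the bonds to be made and broken in `C1C(CCNC1)n1nc([O-:8])c(Cc2ccc3ccccc3c2)n1.C[CH2:1][Br:4]>>C1(n2nc(c(Cc3ccc4c(cccc4)c3)n2)[O:8][CH2:1]C)CCNCC1.[Br-:4]`. O8-C1 forms and C1-Br4 breaks, and no other bond changes in this step.

The step is an SN2 attack on an alkyl halide by an aryloxide.

Which groups sit on or next to the reacting atoms? O8 carries the negative charge and is bonded to a carbon of a five-membered ring made of three nitrogens and two carbons. The other carbon of that ring bears a methylene group linked to two fused six-membered rings. The middle nitrogen of the ring bears a saturated six-membered ring with one nitrogen in it. C1 is a methylene carbon, bonded to a methyl group and to Br4.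

How long are the two reacting bonds? The reactant has a C1-Br4 length of 1.98 Å at the start of the path, and the product has O8-C1 at 1.46 Å at the path's end. Between these two pictures, the saddle point shows lengths of 2.08 Å for O8-C1 and 2.44 Å for C1-Br4 in the transition structure.

What angle do O8, C1 and Br4 make in that structure? The computed geometry has O8-C1-Br4 at 164° at the saddle.

What do these lengths amount to as bonding? Here GFN2-xTB supplied both the charges and the Wiberg bond orders. The saddle point has O8-C1 with a bond order of 0.32 at the saddle point and C1-Br4 with a bond order of 0.52.

Which partner gives electrons? In the calculation, the substrate has given up charge at the transition state, and the bromoethane has taken up charge at the transition state.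

How high does the barrier lie? Both energies and geometries come from a neural network potential named OrbMol v2. On energies, the scale is gas-phase electronic energy, from the partners' complex, save where noted. For this step the calculation shows a barrier of 13.3 kcal/mol. The barrier belongs to one starting conformer. The potential aims to copy ωB97M-V with def2-TZVPD.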